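Start with what the drawing shows. In `c1csc(/[CH:8]=[CH:1]/[CH:9]=[CH2:4])c1` a chain of four carbons, C8, C1, C9 and C4, carries a thiophene ring on C8 and ends in an unsubstituted methylene at C4. In `O=C[CH:6]=[CH2:5]` the double bond C6-C5 has the aldehyde group on C6, and C5 is a bare methylene. The product `O=C[C@@H:6]1[CH2:4][CH:9]=[CH:1][C@@H:8](c2cccs2)[CH2:5]1` is a cyclohexene with the thienyl group on C8 and the aldehyde group on C6.

Which bonds must change to get there? C4-C6 forms and C8-C5 forms. C4-C9 drops to a single bond, C1-C8 drops to a single bond, C6-C5 drops to a single bond, and C9-C1 rises to a double bond. At the saddle point the reacting atoms form a ring of six atoms; the approach is exo and the four-carbon chain is s-cis.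

How high is the barrier, and how far does that number depend on the level that is asked? Before any energy the convention has to be fixed: what follows is electronic energy at B3LYP-D3(BJ)/def2-SVP in the gas phase wherever nothing else is named, with each barrier counted from the separated molecules. The saddle point and the minima on both sides were optimised at this level, and every other level is a single point on those geometries.

A sceptic wants every value laid side by side: on the geometries optimised at B3LYP-D3(BJ)/def2-SVP, the saddle point's and those of the minima on both sides, the barrier in electronic energy above the separated molecules in the gas phase comes to 12.2 kcal/mol at B3LYP-D3(BJ)/def2-SVP, 11.9 kcal/mol at B3LYP-D3(BJ)/6-31G(d), 13.8 kcal/mol at M06-2X/6-31G(d), 17.9 kcal/mol at ωB97M-V/def2-TZVP and 19.2 kcal/mol at ωB97X-D/def2-TZVP.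

What does the step release? At the geometry's own level the answer is a -38.4 kcal/mol reaction energy in electronic energy between the separate, relaxed molecules of the two sides at B3LYP-D3(BJ)/def2-SVP in the gas phase. Changing only the basis set yields a -37.8 kcal/mol reaction energy in electronic energy between the separate, relaxed molecules of the two sides at B3LYP-D3(BJ)/6-31G(d)//B3LYP-D3(BJ)/def2-SVP in the gas phase. The next level returns a -45.0 kcal/mol reaction energy in electronic energy between the separate, relaxed molecules of the two sides at M06-2X/6-31G(d)//B3LYP-D3(BJ)/def2-SVP in the gas phase. Then come a -41.7 kcal/mol reaction energy in electronic energy between the separate, relaxed molecules of the two sides at ωB97M-V/def2-TZVP//B3LYP-D3(BJ)/def2-SVP in the gas phase and a -40.1 kcal/mol reaction energy in electronic energy between the separate, relaxed molecules of the two sides at ωB97X-D/def2-TZVP//B3LYP-D3(BJ)/def2-SVP in the gas phase.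

What is each barrier's distance from the geometry's own level? Taking the levels in the same order, going from B3LYP-D3(BJ)/def2-SVP to B3LYP-D3(BJ)/6-31G(d)//B3LYP-D3(BJ)/def2-SVP, in electronic energy in the gas phase, moves the barrier, counted from the separated molecules, by 0.4 kcal/mol, which counts as about the same. Going from B3LYP-D3(BJ)/def2-SVP to M06-2X/6-31G(d)//B3LYP-D3(BJ)/def2-SVP, in electronic energy in the gas phase, raises the barrier, counted from the separated molecules, by 1.5 kcal/mol. Going from B3LYP-D3(BJ)/def2-SVP to ωB97M-V/def2-TZVP//B3LYP-D3(BJ)/def2-SVP, in electronic energy in the gas phase, raises the barrier, counted from the separated molecules, by 5.7 kcal/mol. Going from B3LYP-D3(BJ)/def2-SVP to ωB97X-D/def2-TZVP//B3LYP-D3(BJ)/def2-SVP, in electronic energy in the gas phase, raises the barrier, counted from the separated molecules, by 7.0 kcal/mol.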